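`CCCC[c:4]1[n:9][n:1][n:5](C)[n:2]1>>CCCC[C:4]#[N+:2][N-:5]C.[N:9]#[N:1]`

`C[n:5]1[n:1][n:9][c:4](CC(F)F)[n:2]1>>C[N-:5][N+:2]#[C:4]CC(F)F.[N:1]#[N:9]`

The two reactions shown share their class: either one, taken from left to right as drawn, is a loss of dinitrogen from a 2-substituted tetrazole to a nitrile imine.

In both reactions one molecule with a five-membered ring of one carbon and four nitrogens stands on the left-hand side, and two molecules stand on the right-hand side. The ring carbon is C4, and a methyl group stands on N5. On the right-hand side of both, one molecule is dinitrogen, made of N1 and N9, and the other is an open chain that holds C4, N2 and N5, with a formal positive charge on N2 and a formal negative charge on N5. Two ring bonds break: C4-N9 and N5-N1. C4-N2 rises to a triple bond, and N1-N9 rises to a triple bond. The one group that is changed stands on the methylene carbon bonded to C4: the propyl member has a propyl group there, and the difluoromethyl member has a difluoromethyl group there. In each member the group keeps this place on both sides of the reaction. It sits further off from the atoms whose bonds change: the methylene carbon stands between the group and C4.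

For both members the reaction energy is taken between the separate, relaxed molecules of the two sides, right-hand side less left-hand side; neither the kind of energy nor the level changes: each number is an electronic reaction energy at B3LYP-D3(BJ)/def2-SVP; the same structures, those optimised in the gas phase, are used in both media; lower means further towards the negative; at 1.0 kcal/mol or less apart, two reaction energies are too close to call.

Taken in the gas phase, the reaction energy is 27.4 kcal/mol in the propyl member's case and 28.5 kcal/mol in the difluoromethyl member's; the difference comes to 1.1 kcal/mol, and the lower value belongs to the propyl member.

The reaction energies in a conductor-like polarizable continuum model of acetonitrile are 29.8 kcal/mol (the propyl member) and 30.6 kcal/mol (the difluoromethyl member); neither is named as the lower, since 0.8 kcal/mol is too close to call.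

The difference, the difluoromethyl member's reaction energy less the propyl member's, is what a formal exchange would cost or give: the difluoromethyl member's reaction forwards together with the propyl member's backwards.

From the gas phase to the conductor-like model of acetonitrile, +2.4 kcal/mol is the shift of the propyl member's reaction energy and +2.1 kcal/mol that of the difluoromethyl member's; the difference between the two changes by 0.3 kcal/mol, from +1.1 kcal/mol to +0.8 kcal/mol.

In this class, where 46 pairs of 46 reactions are counted, one reaction energy shifts by 2.2 kcal/mol and a pair's difference by 0.6 kcal/mol (median sizes); in eight pairs out of ten the difference changes by 1.6 kcal/mol at most; a lower member is named in the gas phase in 29 pairs; in the conductor-like model of acetonitrile that member stays lower in 23, gives way in none, and the call is too close in 6; this pair is part of that count.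

For a pair of the class that was not counted, carry the difference in the gas phase over unchanged; eight times out of ten the difference in the conductor-like model of acetonitrile lies within 1.6 kcal/mol of that; the lower member stays the lower in 23 of 29 pairs that can be ranked; for a single reaction energy the median shift is 2.2 kcal/mol, two times the difference's 0.6 kcal/mol or more; the counts compare one setting with the other and give no verdict on the continuum model.

The rule, applied to this pair, misses by 0.3 kcal/mol, within the 1.6 kcal/mol allowed; in the gas phase the lower reaction energy belongs to the propyl member; in the conductor-like model of acetonitrile the call is too close.

How often such an estimate holds was counted on some computed cases of the class; for further cases it may hold less often.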